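`CC[C@@:3]1(CC(=O)OC)[CH2:4][C:1](=O)[O:5]1>>CC[C:3](CC(=O)OC)=[CH2:4].O=[C:1]=[O:5]`

`CC[C@@:3]1(c2cc(F)cc(F)c2)[CH2:4][C:1](=O)[O:5]1>>CC[C:3](c1cc(F)cc(F)c1)=[CH2:4].O=[C:1]=[O:5]`

The two reactions drawn here belong to one class: read from left to right, each is a loss of carbon dioxide from a beta-lactone ([2+2] cycloreversion to an alkene).

Both reactions start from the same core: a four-membered ring of three carbons and one oxygen, with a carbonyl group on one of the ring carbons. Going round the ring, the labels run C3, C4, C1, O5 and back to C3. C4 is a ring methylene. C1 is the carbonyl carbon and keeps its outer oxygen throughout. O5 is the ring oxygen. C3 is a quaternary ring carbon, and it bears an ethyl group in both reactions.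

A synthetic chemist can read the change straight off the drawing: the ring comes apart into two fragments. In both reactions, C4-C1 and C3-O5 break. C4-C3 rises to a double bond, and O5-C1 rises to a double bond. Nothing new is joined, as each of these atom pairs starts out bonded.

The one group that differs stands directly on C3, a ring atom that gives up its bond to O5. In the (methoxycarbonyl)methyl member, this group is a methylene bearing a methyl ester, and the ester carbon is one atom removed from C3. In the 3,5-difluorophenyl member, it is a benzene ring bonded to C3 through a ring carbon, with two fluorines, each meta to that carbon.

Each reaction gives two products. One is carbon dioxide, built from C1, O5 and the carbonyl oxygen. The other is an alkene with a terminal methylene at C4 and, on C3, the ethyl group and the group that differs.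

Gaps of 1.0 kcal/mol or less are left uncalled; every barrier below is an electronic energy in the gas phase; the two barriers have the same kind of zero: the reactant at its lowest located minimum; both levels use one set of geometries, optimised at B3LYP-D3(BJ)/def2-SVP.

The barriers at B3LYP-D3(BJ)/def2-SVP are 35.1 kcal/mol for the (methoxycarbonyl)methyl member and 34.0 kcal/mol for the 3,5-difluorophenyl member: the two lie 1.1 kcal/mol apart, and the 3,5-difluorophenyl member has the lower barrier.

At B3LYP-D3(BJ)/def2-TZVP the calculation gives 32.6 kcal/mol for the (methoxycarbonyl)methyl member and 30.1 kcal/mol for the 3,5-difluorophenyl member: the 3,5-difluorophenyl member has the lower barrier, by 2.5 kcal/mol.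

Between B3LYP-D3(BJ)/def2-SVP and B3LYP-D3(BJ)/def2-TZVP the two barriers move by -2.5 kcal/mol (the (methoxycarbonyl)methyl member) and -3.9 kcal/mol (the 3,5-difluorophenyl member): the gap (the 3,5-difluorophenyl member's barrier less the (methoxycarbonyl)methyl member's) goes from -1.1 kcal/mol to -2.5 kcal/mol and so moves by 1.4 kcal/mol.

Across 196 counted pairs of 106 reactions in this class, by size, the median move is 3.4 kcal/mol for a barrier and 0.5 kcal/mol for a gap, and eight gaps of ten move by 1.0 kcal/mol or less; among the 151 pairs with a called gap at B3LYP-D3(BJ)/def2-SVP the order is the same at B3LYP-D3(BJ)/def2-TZVP for 140, the other way round for none and too close to call for 11; the count takes in this pair too.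

For a further pair of this class, the estimate of the gap at B3LYP-D3(BJ)/def2-TZVP is the gap at B3LYP-D3(BJ)/def2-SVP, to within 1.0 kcal/mol in eight cases of ten; a barrier by itself moves by 3.4 kcal/mol in the median, at least twice as far as a gap (0.5 kcal/mol); the 1.0 kcal/mol comes from the spread of the gaps' moves and says nothing of the error of either level.

The gap of this pair moves by 1.4 kcal/mol, which lies beyond the 1.0 kcal/mol that covers eight cases of ten; the pair's order holds: the 3,5-difluorophenyl member has the lower barrier at B3LYP-D3(BJ)/def2-SVP and at B3LYP-D3(BJ)/def2-TZVP.

How often such an estimate holds was counted on some computed cases of the class; for further cases it may hold less often.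

Outside that comparison, on the same geometries, the more reliable ωB97M-V/def2-TZVP gives barriers of 40.7 kcal/mol for the (methoxycarbonyl)methyl member and 40.2 kcal/mol for the 3,5-difluorophenyl member. By those values the two barriers are too close to rank.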